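`C[C:2]1=[N+:7]([O-:5])CCC1.C[N:3]=[CH2:8]`

Methyl groups sit on two of the reacting atoms, C2 and N3, in `C[C:2]1=[N+:7]([O-:5])CCC1.C[N:3]=[CH2:8]>>C[C@:2]12CCC[N:7]1[O:5][N:3](C)[CH2:8]2`.

As drawn, from left to right, this step is a 1,3-dipolar cycloaddition of a nitrone to an imine. This way round is one of two ways in which these two partners could add; calculation alone does not settle which way such partners take in an experiment.

What is each molecule? The nitrone `C[C:2]1=[N+:7]([O-:5])CCC1` is a five-membered ring of C2, N7 and three methylene carbons, with a double bond between C2 and N7, a formal positive charge on N7, and O5 on N7 with a formal negative charge. The imine `[CH2:8]=[N:3]C` has a methylene end, C8, double-bonded to N3.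

Which bonds change? Two bonds form: C2-C8 links the ring carbon to the methylene end, and O5-N3 links the nitrone oxygen to the imine nitrogen. C2-N7 drops to a single bond, and C8-N3 drops to a single bond.

What does the product look like? In `C[N:3]1[CH2:8][C@@:2]2(C)CCC[N:7]2[O:5]1`, C2, C8, N3, O5 and N7 make up a second five-membered ring, which shares C2-N7 with the ring of the nitrone. The formal charges on N7 and O5 are gone, and C2 is a stereocentre.

All barriers rest on electronic energies from B3LYP-D3(BJ)/def2-SVP; the structures are the gas-phase ones throughout, and a solvent model is laid on them in single-point calculations; a barrier is counted from the separated molecules. The barrier of this step is 21.0 kcal/mol in a conductor-like polarizable continuum model of acetonitrile, 19.9 kcal/mol in the SMD (solvation model based on density) continuum model of acetonitrile; that makes a shift of -1.1 kcal/mol. Looking at all 65 counted steps of this class, the barrier shifts by a median of -1.1 kcal/mol, in eight of ten steps by -1.7 kcal/mol to -0.6 kcal/mol; this step, itself not counted, lies within that span; most steps with a note of their own were left out of such counts, and so was this one. Should a further step of the class come up, the barrier in the conductor-like model of acetonitrile less 1.1 kcal/mol serves as the estimate of the one in the SMD model of acetonitrile, in most cases within 0.6 kcal/mol, the farthest that the span runs from its median; the margin is on the shift alone, not on how true either model is; with 0.6 kcal/mol of margin on 1.1 kcal/mol, eight cases of ten share the sign of the shift, while its size runs from -1.7 kcal/mol to -0.6 kcal/mol. For the step at hand, 21.0 kcal/mol less 1.1 kcal/mol gives 19.9 kcal/mol, the very value computed in the SMD model of acetonitrile, to the tenth; the barrier in the conductor-like model of acetonitrile, left as it is, lies 1.1 kcal/mol from the value computed in the SMD model of acetonitrile.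

How often such an estimate holds was counted on some computed cases of the class; for further cases it may hold less often.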